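In `O=[C:9]1[N:2]=[C:8](O)O[CH2:4]1>>O=[C:9]=[N:2][C:8]1(O)O[CH2:4]1` the bond to make is C4-C8 and the bond to break is C4-C9. Steps of two public data sets, computed anew, with the same pattern of forming, breaking and order-changing bonds between the same elements make up its class.

The starting material is a five-membered ring of three carbons, one nitrogen and one oxygen. Walk round it from the methylene: C4 carries two hydrogens and is joined to the ring oxygen on one side and to the carbonyl carbon C9 on the other. C9 has its carbonyl oxygen outside the ring and a single bond on to N2. N2 has a double bond to C8, and C8 carries a hydroxyl group and closes the ring through the ring oxygen. So C8 has no carbon neighbour in the drawing, and C4 and C8 are tied to each other through that one ring oxygen.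

The step asks C4 to let go of C9 and take up a bond to C8, across the ring oxygen, which stays on both carbons. No hydrogen changes place: the hydroxyl group stays on C8 and the two hydrogens stay on C4. Nothing is added or lost, and the two sides are isomers. At the saddle point the reacting atoms C4, C8, N2 and C9 form a ring of four atoms. The nitrogen takes part through its two bonds to carbon: C9-N2 rises to a double bond, and C8-N2 drops to a single bond.

The product has two new features: an epoxide, a three-membered ring of C4, C8 and the old ring oxygen, and an isocyanate group, in which C9 bears just N2 and its oxygen. C8 now bears C4, the epoxide oxygen, the hydroxyl group and N2.

The geometries come from B3LYP-D3(BJ)/def2-SVP; the barriers, electronic energies in the gas phase, count from the minimum at the reactant end of the path. Between M06-2X/def2-TZVP and ωB97M-V/def2-TZVP this step's barrier moves by +0.5 kcal/mol: from 76.4 kcal/mol to 76.9 kcal/mol. Among the 135 steps of its class computed alike the median move is +0.7 kcal/mol; between -1.7 kcal/mol and +2.5 kcal/mol lie eight of ten: this step lies inside that span. For a next step of this class computed alike: add the class's median to the barrier at M06-2X/def2-TZVP and allow for 2.4 kcal/mol: in eight of ten or more of these steps the sum lay that near the barrier at ωB97M-V/def2-TZVP. On this step itself 76.4 kcal/mol with the median added gives 77.1 kcal/mol, 0.2 kcal/mol from the 76.9 kcal/mol at ωB97M-V/def2-TZVP: within that allowance; with nothing added the two barriers lie 0.5 kcal/mol apart; this step is one of the 135 steps counted.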